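Student: What changes between the two sides of `CO[C:5](=[O:1])[N-:3][N+:9]#[C:6]c1ccccc1Cl>>CO[c:5]1[o:1][c:6](-c2ccccc2Cl)[n:9][n:3]1`, and what margin do I keep on a further step?

Tutor: One bond has to be made, C6-O1, and none has to be broken outright. The step drawn here, read from left to right, is a ring closure of an N-acyl nitrile imine to a 1,3,4-oxadiazole. The ring closes through the carbonyl oxygen of the alkoxycarbonyl group on nitrogen, not through that group's alkoxy oxygen. Each side is a single molecule, and the atoms on the two sides are the same. The left side is the nitrile imine `CO[C:5](=[O:1])[N-:3][N+:9]#[C:6]c1ccccc1Cl`, with the formal negative charge on N3 and the formal positive charge on N9. Its atoms O1, C5, N3, N9 and C6 lie in an open chain, with O1 and C6 at the two ends. A methoxy group sits on C5, and an ortho-chlorophenyl group sits on C6. The right side is the oxadiazole `CO[c:5]1[n:3][n:9][c:6](-c2ccccc2Cl)[o:1]1`, which carries no formal charge, and the new bond closes that chain into a five-membered ring. Read in a drawing with alternating ring bonds, C5-O1 drops to a single bond and N3-C5 rises to a double bond. In the same drawing, C6-N9 is a triple bond on the left and a double bond on the right.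

The geometries, the harmonic frequencies and the energies all come from one level, B3LYP-D3(BJ)/def2-SVP in the gas phase; for both reaction energies the reactant side's energy is taken off the product side's: a difference between the reactant and the product, each at its lowest located minimum; throughout this class one molecule becomes another. A correction of +1.6 kcal/mol leads from this step's reaction energy of -20.8 kcal/mol in electronic energy to -19.2 kcal/mol with zero-point energy. With the count of molecules unchanged no vibration is won from free motion or lost to it; each vibration holds zero-point energy even at absolute zero, and the correction comes from how stiff the vibrations are on either side. Over all 14,077 computed steps in which one molecule becomes another, whatever their class, none larger than 26 non-hydrogen atoms, 0.0 kcal/mol is the median correction, and from -0.9 kcal/mol to +1.8 kcal/mol lie four in five; without a class to go by, the estimate is the electronic reaction energy itself, give or take 1.8 kcal/mol. In this class by itself 134 steps are counted: a median correction of +1.6 kcal/mol, with four in five from +1.5 kcal/mol to +1.9 kcal/mol; this step lies inside that range. With the class known, add 1.6 kcal/mol to a further step's electronic reaction energy to get the one with zero-point energy, with a margin of 0.3 kcal/mol (how far that range reaches from its median); both margins are on the correction between the two kinds of energy, neither on the level's own error. Here the rule by the count of molecules leaves -20.8 kcal/mol as it stands, and the calculation gives -19.2 kcal/mol: a gap of 1.6 kcal/mol, inside that rule's margin of 1.8 kcal/mol. With the class's median, -20.8 kcal/mol plus 1.6 kcal/mol, the estimate for this step, -19.2 kcal/mol, meets the computed value to the tenth; the nearer estimate is the class's. With the geometries unchanged, a better level, ωB97M-V/def2-TZVP, gives this step an electronic reaction energy of -30.6 kcal/mol.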